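Two bonds have to be made in `CC(=O)[C:5]#[N+:9][O-:4].C[C:7](C(F)(F)F)=[O:2]>>CC(=O)[C:5]1=[N:9][O:4][C@@:7](C)(C(F)(F)F)[O:2]1`, C5-O2 and O4-C7, and no bond has to be broken outright. The step drawn here, read from left to right, is a 1,3-dipolar cycloaddition of a nitrile oxide to a carbonyl group. What are you looking at on the left? The nitrile oxide is a chain of three atoms, C5, N9 and O4. C5 is triply bonded to N9, N9 bears a formal positive charge, and O4 bears a formal negative charge. What else sits on that chain? C5 carries an acetyl group, and the carbonyl of that acetyl group stands outside the change. The partner is a ketone. Its carbonyl carbon C7 is double bonded to O2, and C7 bears a methyl group and a trifluoromethyl group. Where do the new bonds go? C5-O2 joins the carbon of the nitrile oxide to the oxygen of the ketone, and O4-C7 joins the oxygen of the nitrile oxide to the carbon of the ketone. And the multiple bonds? C5-N9 drops to a double bond, and O2-C7 drops to a single bond. N9-O4 is drawn as a single bond on both sides. At the saddle point, the reacting atoms form a ring of five atoms. What does the product have that you did not see on the left? It has a ring of five atoms, closed through both new bonds, and it has no formal charges. C7 now bears two ring oxygens, the methyl group and the trifluoromethyl group, and it is drawn with one configuration. Gas phase, electronic energies, barriers from the separated molecules; the geometries come from B3LYP-D3(BJ)/def2-SVP. The barrier of this step: 6.2 kcal/mol at B3LYP-D3(BJ)/def2-SVP; 10.3 kcal/mol at B3LYP-D3(BJ)/def2-TZVP; the move, +4.1 kcal/mol. The class's own record, 47 steps computed alike: a median move of +2.7 kcal/mol, eight of ten from +1.5 kcal/mol to +3.6 kcal/mol: this step lies over the upper end of that span. The barrier at B3LYP-D3(BJ)/def2-SVP with the class's median added came within 1.2 kcal/mol of the barrier at B3LYP-D3(BJ)/def2-TZVP in eight of ten or more of these steps: allow for as much on a next step of the class. For this step the sum did not come within the allowance: 8.9 kcal/mol, 1.4 kcal/mol from its barrier at B3LYP-D3(BJ)/def2-TZVP; taken as it is, the barrier at B3LYP-D3(BJ)/def2-SVP misses that at B3LYP-D3(BJ)/def2-TZVP by 4.1 kcal/mol; this step is one of the 47 steps counted.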